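`CC(=O)[C:2]1=[C:7](C)[N:1](C)[C:6](=[O:3])[C:10]1=[O:5]>>CC(=O)[C:2](/[C:7](C)=[N:1]/C)=[C:10]=[O:5].[C-:6]#[O+:3]`

`CCOC(=O)[C:2]1=[C:7](C)[N:1](C)[C:6](=[O:3])[C:10]1=[O:5]>>CCOC(=O)[C:2](/[C:7](C)=[N:1]/C)=[C:10]=[O:5].[C-:6]#[O+:3]`

One class holds both reactions shown: taken from left to right as drawn, either one is a loss of carbon monoxide from a pyrrole-2,3-dione to an imidoylketene.

The single change between the two structures is the group on C2: the acetyl member carries an acetyl group there, the ethoxycarbonyl member an ethoxycarbonyl group. Left-hand side, either member: one molecule, a five-membered ring of N1, C6, C10, C2 and C7, with a methyl group on N1 and another on C7, O3 double-bonded to C6, O5 double-bonded to C10, and a double bond C2-C7 in the ring. Right-hand side: two molecules, the open-chain imidoylketene and carbon monoxide. Two bonds are gone in both members, N1-C6 and C6-C10, and the ring is gone with them. No new bond joins two atoms that are unbonded on the left. C6 and O3 make up the carbon monoxide, with C6-O3 drawn as a triple bond. In the imidoylketene, N1-C7 and C10-C2 are drawn as double bonds and C2-C7 as a single bond. The changed group sits on C2 on both sides, directly on an atom whose bonds change. C2 belongs to neither broken bond, but it is bonded to C10, one end of C6-C10.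

Both reaction energies are defined alike: the difference between the separate, relaxed molecules of the two sides, with the left-hand side subtracted; structures are not part of the comparison: reactants and products are the gas-phase ones in both media; the four reaction energies are electronic energies, computed at B3LYP-D3(BJ)/def2-SVP; two reaction energies within 1.0 kcal/mol of each other are too close to call; otherwise the more negative one is named as the lower.

For the reaction energy in the gas phase the calculation returns 45.1 kcal/mol for the acetyl member and 41.7 kcal/mol for the ethoxycarbonyl member: a difference of 3.4 kcal/mol, and the ethoxycarbonyl member lies lower.

In a conductor-like polarizable continuum model of acetonitrile the reaction energy of the acetyl member is 50.0 kcal/mol and that of the ethoxycarbonyl member 48.5 kcal/mol: a difference of 1.5 kcal/mol, and the ethoxycarbonyl member lies lower.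

The difference, the ethoxycarbonyl member's reaction energy less the acetyl member's, is itself a reaction energy: that of a formal exchange, the ethoxycarbonyl member's reaction run forwards and the acetyl member's run backwards.

Between the gas phase and the conductor-like model of acetonitrile the shifts in reaction energy are +4.9 kcal/mol for the acetyl member, +6.8 kcal/mol for the ethoxycarbonyl member; the difference reads -3.4 kcal/mol in the gas phase and -1.5 kcal/mol in the conductor-like model of acetonitrile and so changes by 1.9 kcal/mol.

The count for this class covers 202 pairs built from 139 reactions: 0.7 kcal/mol is the median size of a difference's change, 4.5 kcal/mol that of a reaction energy's shift; in eight pairs out of ten the change is 1.6 kcal/mol or less; of 150 pairs with a lower member in the gas phase, that member is still the lower in the conductor-like model of acetonitrile in 135, the other one in none, and the call is too close in 15; that count includes this pair.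

For a pair of the class that was not counted, the difference in the conductor-like model of acetonitrile can be put equal to the one in the gas phase, a rule that is off by 1.6 kcal/mol or less eight times out of ten; the lower member stays the lower in 135 of 150 pairs that can be ranked; the 0.7 kcal/mol of a difference compares with 4.5 kcal/mol for a reaction energy on its own: at least double; agreement between the two settings is counted; the accuracy of the continuum model is a separate matter.

For this pair the rule is off by 1.9 kcal/mol, a miss outside the 1.6 kcal/mol that covers eight pairs in ten; the ethoxycarbonyl member stays the lower member, in the gas phase and in the conductor-like model of acetonitrile.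

How often such an estimate holds was counted on some computed cases of the class; for further cases it may hold less often.

With the geometries unchanged, a better level, ωB97M-V/def2-TZVP, gives gas-phase reaction energies of +34.0 kcal/mol for the acetyl member and +31.4 kcal/mol for the ethoxycarbonyl member.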